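Let us begin with what the board shows: `C[C:8]#[N+:5][CH2-:1].C[C:2](C=O)=[CH2:6]>>C[C:8]1=[N:5][CH2:1][CH2:6][C@:2]1(C)C=O`. The molecule `[CH2-:1][N+:5]#[C:8]C` has a methylene end, C1, and at its other end C8, which carries a methyl group. The alkene `[CH2:6]=[C:2](C)C=O` has an unsubstituted end, C6, and a substituted end, C2, which bears a methyl group and the formyl group. Two bonds form, C8-C2 and C1-C6. The product `C[C:8]1=[N:5][CH2:1][CH2:6][C@:2]1(C)C=O` holds a five-membered ring. In the second member we erase the formyl group and write the trifluoromethyl group in its spot, which gives the alkene `[CH2:6]=[C:2](C)C(F)(F)F`. The one change we make sits directly on C2, an atom that gains a bond.

What might we say before any energy is on the board? The forecaster reasoned that C1 would attack C6 as a nucleophile. It reasoned that the formyl group would pull electron density out of the double bond by conjugation and concentrate the acceptor orbital on C6. It expected the trifluoromethyl group to withdraw by induction alone, with a weaker effect at C6. The forecaster concluded that the formyl member would have the lower barrier, and it guessed a figure for the gap.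

The setting, unless another is named: electronic energy, ωB97M-V/def2-TZVP//B3LYP-D3(BJ)/def2-SVP, the gas phase, with a barrier measured from the separated molecules. The blind forecast that the formyl member would have the lower barrier holds: the barrier in electronic energy above the separated molecules at ωB97M-V/def2-TZVP//B3LYP-D3(BJ)/def2-SVP in the gas phase for the formyl member, -0.3 kcal/mol, is lower than that for the trifluoromethyl member, 2.6 kcal/mol. On the size of the gap, the blind forecast of 5.0 kcal/mol for the gap by which the formyl member would lie below the other, both barriers taken in electronic energy above the separated molecules at ωB97M-V/def2-TZVP//B3LYP-D3(BJ)/def2-SVP in the gas phase, came out 2.1 kcal/mol too large. The barrier in electronic energy above the separated molecules at ωB97M-V/def2-TZVP//B3LYP-D3(BJ)/def2-SVP in the gas phase of the trifluoromethyl member lies 2.9 kcal/mol above that of the formyl member. The pair also has a second set of energies to write down. The barrier in electronic energy above the separated molecules at B3LYP-D3(BJ)/def2-SVP in the gas phase for the trifluoromethyl member, -0.6 kcal/mol, is higher than that for the formyl member, -4.1 kcal/mol.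

Now we look at each transition state in turn. By bond order is meant the Wiberg bond order in the IAO basis, by charge the IAO charge, at B3LYP-D3(BJ)/def2-SVP. The transition state is early in both members.

The changed group stands on C2. The bond to ask about next is C8-C2. The share of its change in bond order that C8-C2 has made at the transition state of the trifluoromethyl member, 20%, is larger than that at the transition state of the formyl member, 11%. Then we take the other new bond, and for C1-C6 we find that C1-C6 and C8-C2 are about equally far along at the transition state of the trifluoromethyl member. The two members are about the same in the share of its change in bond order that C1-C6 has made, the charge on C1 and the charge on C2, all at the transition state.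

Where does the step end? The reaction energy in electronic energy between the separate, relaxed molecules of the two sides at ωB97M-V/def2-TZVP//B3LYP-D3(BJ)/def2-SVP in the gas phase for the formyl member, -73.8 kcal/mol, is higher than that for the trifluoromethyl member, -79.1 kcal/mol.

We now put the charges of the two members side by side. The charge on C6 at the transition state of the formyl member, -0.28 e, is more positive than that at the transition state of the trifluoromethyl member, -0.31 e. The charge on C8 at the transition state of the formyl member, 0.11 e, is more positive than that at the transition state of the trifluoromethyl member, 0.06 e.

Which way does the charge on C8 at the transition state go with the barrier in this pair?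

In this pair the lower barrier in electronic energy above the separated molecules at ωB97M-V/def2-TZVP//B3LYP-D3(BJ)/def2-SVP in the gas phase goes with the more positive charge on C8 at the transition state.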